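Bonds to break in `COC(=O)[C@@:9]12C[C@H](C(=O)C(F)(F)F)[C@@H:7]([CH:3]=[CH:4]1)[O:8][C:1]2=O>>COC(=O)[C:9]1=[CH:4][CH:3]=[CH:7][C@@H](C(=O)C(F)(F)F)C1.O=[C:1]=[O:8]`: C9-C1 and C7-O8, with no bond to make between atoms that are apart in the reactant. As drawn, from left to right, this step is a retro-Diels-Alder loss of carbon dioxide from the bicyclic adduct of a 2-pyrone and an alkene. The reactant is a bicyclic lactone, so keep its two bridgeheads straight. C9 carries the methyl ester group and is bonded to C1, C4 and a methylene carbon. C7 carries one hydrogen and is bonded to O8, C3 and a methine carbon, which bears the trifluoroacetyl group and completes the bridge to that methylene carbon. The other two bridges are the lactone unit, C1 with its carbonyl oxygen and the ring oxygen O8, and the alkene carbons C4 and C3. The all-carbon ring of the reactant has six members. Now the changes. With C9-C1 and C7-O8 gone, O8-C1 rises to a double bond, and C1 leaves with both its oxygens as carbon dioxide. In the carbon ring, C4-C3 drops to a single bond, and C9-C4 and C3-C7 each rise to a double bond. The product ring is a cyclohexadiene, its two double bonds joined through C4-C3. C9 and C7 are stereocentres in the reactant and alkene carbons in the product, whose one stereocentre is the methine carbon. The barriers told here are electronic energies, all at B3LYP-D3(BJ)/def2-SVP; as its zero a barrier has the reactant at its lowest located minimum; a solvent model enters by single points alone, on the geometries optimised in the gas phase. This step has a barrier of 29.4 kcal/mol in the gas phase and one of 28.7 kcal/mol in a conductor-like polarizable continuum model of toluene, and the shift is -0.7 kcal/mol. Looking at all 400 counted steps of this class, the shifts centre on a median of -0.9 kcal/mol, with eight of ten inside -1.2 kcal/mol to -0.3 kcal/mol; this step, itself counted, lies within that span. When a further step of the class is taken up, its barrier in the gas phase less 0.9 kcal/mol stands for the one in the conductor-like model of toluene, the margin being 0.6 kcal/mol, the span's greatest distance from the median; such a margin leaves the continuum model's own error aside; more than half of the median shift is margin here (0.6 kcal/mol of 0.9 kcal/mol): the direction carries to a further step, the size much less so. For the step at hand, 29.4 kcal/mol less 0.9 kcal/mol gives 28.5 kcal/mol; the barrier computed in the conductor-like model of toluene is 28.7 kcal/mol, a distance of 0.2 kcal/mol, inside the margin; with nothing taken off the gap would be 0.7 kcal/mol. With the geometries unchanged, a better level, ωB97M-V/def2-TZVP, gives this step a gas-phase barrier of 36.6 kcal/mol.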